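In `C[C:3](=[O:1])[C:5](c1ccccn1)=[C:4]=[O:2].[CH2:10]=[O:6]>>C[C:3]1=[C:5](c2ccccn2)[C:4](=[O:2])[O:6][CH2:10][O:1]1` two bonds have to be made, O1-C10 and C4-O6, and none has to be broken outright. As drawn, from left to right, this step is a [4+2] cycloaddition of an alpha-oxoketene with a carbonyl compound to a 1,3-dioxin-4-one. The ketene `C[C:3](=[O:1])[C:5](=[C:4]=[O:2])c1ccccn1` carries a cumulated chain of three atoms, C5, C4 and O2. C4 bears nothing beyond C5 and O2. C5 bears two substituents: a pyridine ring, bonded through the ring carbon next to the ring nitrogen, and an acetyl group, whose carbonyl carbon is C3. C3 bears a methyl group and is double-bonded to O1. The atoms O1, C3, C5 and C4 form a chain with O1 and C4 at its ends. The other reactant, `[CH2:10]=[O:6]`, is formaldehyde: C10 bears two hydrogens and is double-bonded to O6, and neither atom carries any other substituent. O1 bonds to C10 and O6 bonds to C4, and each new bond joins one end of the chain to one atom of formaldehyde. C10-O6 drops to a single bond. O1-C3 drops to a single bond. C3-C5 rises to a double bond, and C5-C4 drops to a single bond. The product `C[C:3]1=[C:5](c2ccccn2)[C:4](=[O:2])[O:6][CH2:10][O:1]1` has a new six-membered ring of O1, C3, C5, C4, O6 and C10. In it C10 is a methylene carbon between two ring oxygens, C3 and C5 carry the methyl group and the pyridine ring on the ring double bond, and C4 bears O2 as a carbonyl oxygen and O6 as a ring oxygen. The pyridine ring is drawn alike on both sides, and its nitrogen takes part in no bond change. Both barriers are electronic energies in the gas phase, counted from the separated molecules, on geometries from B3LYP-D3(BJ)/def2-SVP. At B3LYP-D3(BJ)/def2-SVP this step's barrier is 4.7 kcal/mol, at B3LYP-D3(BJ)/def2-TZVP 7.5 kcal/mol: a move by +2.8 kcal/mol. The 67 steps of its class computed alike show +4.4 kcal/mol in the median for that change, eight of ten between +3.5 kcal/mol and +5.4 kcal/mol: this step lies under the lower end of that span. Add the class's median to a barrier at B3LYP-D3(BJ)/def2-SVP: in eight of ten or more of these steps the sum lay within 1.0 kcal/mol of the barrier at B3LYP-D3(BJ)/def2-TZVP; on a next step of the class allow for as much. For this step the sum is 9.1 kcal/mol and the barrier at B3LYP-D3(BJ)/def2-TZVP 7.5 kcal/mol: 1.6 kcal/mol apart, outside the allowance; with nothing added the two barriers lie 2.8 kcal/mol apart; this step is one of the 67 steps counted.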